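In `CC(C)[C:2](=[O:9])[CH2:7][SiH:1](C)C>>CC(C)[C:2]([O:9][SiH:1](C)C)=[CH2:7]`, the bond to make is Si1-O9 and the bond to break is Si1-C7. The step drawn here, read from left to right, is a 1,3-shift of a silyl group from carbon to oxygen.

The left side is a ketone. C2 is its carbonyl carbon, double-bonded to O9, and it carries an isopropyl group and the methylene carbon C7. C7 has two hydrogens and is joined to Si1, and Si1 bears two methyl groups and one hydrogen. The right side is a silyl enol ether. Its oxygen O9 stands between C2 and Si1, and C7 is a terminal methylene carbon. C2-O9 drops to a single bond, and C7-C2 rises to a double bond. On this side, C2 has three partners: O9, C7 and the isopropyl group.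

The energies are electronic, in the gas phase; each reaction energy is taken between the reactant and the product, each at its lowest located minimum; the geometries come from B3LYP-D3(BJ)/def2-SVP and stay the same at both levels. The reaction energy of this step is -12.0 kcal/mol at M06-2X/def2-TZVP, -9.4 kcal/mol at ωB97M-V/def2-TZVP, a shift of +2.6 kcal/mol. Within the class, over 203 counted steps, the same change of level shifts the reaction energy by +2.9 kcal/mol in the median, by +2.5 kcal/mol to +3.4 kcal/mol in eight of ten; among those counted, this step lies inside that span. With a further step of this class in hand, the class's rule gives that step's reaction energy at ωB97M-V/def2-TZVP as the one at M06-2X/def2-TZVP plus 2.9 kcal/mol, give or take 0.5 kcal/mol, as far as that span reaches from the median; the margin tells how well the one level can stand in for the other in this class, not how accurate either is. Worked on this step, -12.0 kcal/mol plus 2.9 kcal/mol makes -9.1 kcal/mol; the calculation at ωB97M-V/def2-TZVP has -9.4 kcal/mol, a gap of 0.3 kcal/mol, inside the margin.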